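What can be said about the barrier of a rearrangement before anything is computed for the molecule itself? The drawings come first, and the class of related reactions comes afterwards.

The reactant is `C=C(C)C(N)CC(=O)O`, written with labels as `C=[C:5](C)[CH:3](C[C:8](O)=[O:2])[NH2:4]`. The carbon C3 carries the amino nitrogen N4, the isopropenyl carbon C5 and a methylene group that leads on to the acid carbon C8. The product is `[H]/[N:4]=[CH:3]/C[C:8](O)([OH:2])[C:5](=C)C`.

Which bonds must change on the way from one drawing to the other? C8-C5 forms and C3-C5 breaks, so the isopropenyl group moves from C3 to C8. O2-H4 forms and N4-H4 breaks, so a hydrogen moves from nitrogen to oxygen. C3-N4 rises to a double bond and C8-O2 drops to a single bond. The product is an imine whose former acid carbon bears two hydroxyl groups.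

How are the reacting atoms arranged at the saddle point? They form a ring of six atoms: C5, C3, N4, H4, O2 and C8.

How high is the climb for this molecule? A convention is needed for that: unless something else is named, an energy here is an electronic energy at ωB97M-V/def2-TZVP on geometries from B3LYP-D3(BJ)/def2-SVP in the gas phase, and a barrier is counted from the minimum at the reactant end of the path. The computed path has a barrier of 75.5 kcal/mol in electronic energy above the minimum at the reactant end of the path at ωB97M-V/def2-TZVP//B3LYP-D3(BJ)/def2-SVP in the gas phase. The product end lies at a reaction energy of 21.9 kcal/mol in electronic energy between the minima at the two ends of the path at ωB97M-V/def2-TZVP//B3LYP-D3(BJ)/def2-SVP in the gas phase.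

What could have been said beforehand, from related reactions alone? What do the members share?

The members of the class share this much: C8-C5 and O2-H4 form, C3-C5 and N4-H4 break, and C3-N4 and C8-O2 change their bond order, from one reactant molecule, in the RGD1 data set, computed anew at B3LYP-D3(BJ)/def2-SVP. Nothing else is shared by rule. The numbers of the class are counted over 47 of the reactions of this class from the RGD1 data set that we have computed anew, each with a path of our own that joins its two ends.

Where does the class stand in energy? The anchor is a median barrier of the class of 69.4 kcal/mol in electronic energy above the minimum at the reactant end of the path.

What does this give for the present reaction when it is itself kept out of the count? Here the class card's estimate of 69.3 kcal/mol for the barrier in electronic energy above the minimum at the reactant end of the path at ωB97M-V/def2-TZVP//B3LYP-D3(BJ)/def2-SVP in the gas phase, made without this reaction, came out 6.2 kcal/mol too low.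

How far does such a figure lie from the computed barriers over the counted reactions? The count yields a mean absolute error of 12.1 kcal/mol for the card's own estimate of the barrier in electronic energy (the median of the other members), each member left out in turn.

Can the geometry of the saddle point be approached in the same way? The counted saddle points show a median C8-C5 length of 1.97 Å at the transition states of the class and a median O2-H4 length of 1.57 Å. For the hydrogen's old bond there is a median N4-H4 length of 1.08 Å.

What follows for the two carbon-carbon distances of this reaction? For the new bond, the class card's estimate of 1.99 Å for C8-C5 at the transition state, made without this reaction, came out 0.07 Å too long. For the old one, the class card's estimate of 2.39 Å for C3-C5 at the transition state, made without this reaction, came out 0.13 Å too long.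

And for the two bonds to H4? On the oxygen side, the class card's estimate of 1.57 Å for O2-H4 at the transition state, made without this reaction, came out 0.11 Å too short. On the nitrogen side, the class card's estimate of 1.08 Å for N4-H4 at the transition state, made without this reaction, came out 0.02 Å too long.

What are the distances at this reaction's own saddle point? The optimised structure has 1.92 Å for C8-C5 and 1.68 Å for O2-H4 and 2.26 Å for C3-C5 and 1.06 Å for N4-H4 at the transition state.

How far has the hydrogen transfer come, set against the migration of the carbon group? For this question, the bond orders are of Wiberg's kind, in the IAO basis, at B3LYP-D3(BJ)/def2-SVP. On the side of the new bonds, at the transition state, C8-C5 is further along than O2-H4. On the side of the old bonds, at the transition state, N4-H4 is less advanced than C3-C5.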